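Notes to self on the fluoroketene plus dihydrofuran fork. Start with what the drawings say. The ketene `O=[C:9]=[CH:4]F` has C9 in the middle, double-bonded to the carbonyl oxygen on one side and to C4 on the other. C4 carries the fluorine and one hydrogen. The partner `C1C[CH:3]=[CH:7]O1` is a five-membered ring with one oxygen. Its double bond runs between C3 and C7. C7 is attached to the ring oxygen, while C3 is attached to a methylene carbon.

Both paths build a four-membered ketone ring fused to the oxygen ring, and they differ in which end meets which. On path 2 the new bonds are C4-C3 and C9-C7, giving `O=[C:9]1[C@H:4](F)[C@H:3]2CCO[C@@H:7]12`. On path 1 the new bonds are C4-C7 and C9-C3, giving `O=[C:9]1[C@@H:4](F)[C@H:7]2OCC[C@@H:3]12`. In both, the ketene's C4-C9 drops to a single bond, and so does the dihydrofuran's C3-C7.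

What would one say with no numbers at hand? The forecaster pictured the ketene as the electrophile and the ring alkene as the nucleophile. It reasoned that C9 should be the site that takes the attack, and that the fluorine on C4 should sharpen this. The forecaster thought the ring oxygen would push electron density toward C3, and that C7 would be the place where positive charge could be tolerated. The pairing of C9 with C3 and of C4 with C7 was expected to be the natural one. The reversed pairing would put positive charge on C3 with no heteroatom beside it, and the forecaster judged that this should carry a clear penalty. The forecaster expected that path 1 would have the clearly lower barrier.

Convention for the energies: what follows is electronic energy at ωB97M-V/def2-TZVP on geometries from B3LYP-D3(BJ)/def2-SVP in the gas phase wherever nothing else is named, with each barrier counted from the separated molecules. On the question of which path, the blind forecast that path 1 would have the lower barrier holds: the barrier in electronic energy above the separated molecules at ωB97M-V/def2-TZVP//B3LYP-D3(BJ)/def2-SVP in the gas phase on path 1, 1.8 kcal/mol, is lower than that on path 2, 15.8 kcal/mol. For the size of the separation, the blind forecast of 9.0 kcal/mol for the gap by which path 1 would lie below the other, both barriers taken in electronic energy above the separated molecules at ωB97M-V/def2-TZVP//B3LYP-D3(BJ)/def2-SVP in the gas phase, came out 5.0 kcal/mol too small.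

Stated directly, the barrier in electronic energy above the separated molecules at ωB97M-V/def2-TZVP//B3LYP-D3(BJ)/def2-SVP in the gas phase of path 1 lies 14.0 kcal/mol below that of path 2. As computed, path 1 is favoured over path 2, of the paths computed. The products are worth a line too: the reaction energy in electronic energy between the separate, relaxed molecules of the two sides at ωB97M-V/def2-TZVP//B3LYP-D3(BJ)/def2-SVP in the gas phase on path 2, -37.2 kcal/mol, is higher than that on path 1, -40.3 kcal/mol.

Now what sets the two saddle points apart. Definitions before anything else: by bond order is meant the Wiberg bond order in the IAO basis, by charge the IAO charge, at B3LYP-D3(BJ)/def2-SVP. How far along are the new bonds? For path 2, on average the two forming bonds stand at 43% of their change in bond order at the transition state of path 2, and the transition state of path 2 is central. For path 1, on average the two forming bonds stand at 24% of their change in bond order at the transition state of path 1, and the transition state of path 1 is early.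

Which of the two new bonds is the more developed in each case? The bond orders say that at the transition state of path 2, C4-C3 is less advanced than C9-C7. Likewise, at the transition state of path 1, C9-C3 is further along than C4-C7. So in both cases it is the bond to C9. On evenness of the two bonds, the synchronicity at the transition state of path 2, 0.60, is larger than that at the transition state of path 1, 0.31.

Charges on the ketene carbons next. For the central carbon, the charge on C9 at the transition state of path 2, 0.28 e, and that at the transition state of path 1, 0.28 e, are about the same. On the alkene side, path 1 shows a charge of -0.20 e on C3 at the transition state of path 1 and a charge of 0.15 e on C7. Path 2 shows a charge of -0.09 e on C3 at the transition state of path 2 and a charge of 0.05 e on C7. For the fluorine-bearing carbon, the charge on C4 at the transition state of path 2, 0.04 e, is more positive than that at the transition state of path 1, -0.05 e. Does that charge go along with the barrier here?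

In this pair the lower barrier in electronic energy above the separated molecules at ωB97M-V/def2-TZVP//B3LYP-D3(BJ)/def2-SVP in the gas phase goes with the more negative charge on C4 at the transition state.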